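`CCC(=O)[N-:3][N+:6](C)=[CH2:7].FC(F)(F)OC[C:9]#[CH:8]>>CCC(=O)[N:3]1[N:6](C)[CH2:7][CH:8]=[C:9]1COC(F)(F)F`

`COC(=O)[N-:3][N+:6](C)=[CH2:7].FC(F)(F)OC[C:9]#[CH:8]>>COC(=O)[N:3]1[N:6](C)[CH2:7][CH:8]=[C:9]1COC(F)(F)F`

The two reactions shown share their class: either one, taken from left to right as drawn, is a 1,3-dipolar cycloaddition of an azomethine imine to an alkyne.

One group separates the two reactions: an ethyl group in the ethyl member, a methoxy group in the methoxy member. On the left-hand side of each reaction stand two molecules. One is an open chain in which N3 bears a formal negative charge and a carbonyl group, while N6 bears a formal positive charge and a methyl group and is double-bonded to the methylene carbon C7. The other is a terminal alkyne: C8 is the end carbon with its hydrogen, triple-bonded to C9, and C9 carries a methylene group linked through oxygen to a trifluoromethyl group. On the right-hand side stands one molecule, a five-membered ring of N3, N6, C7, C8 and C9, with both formal charges gone. Two bonds are new in it: C7-C8 forms and N3-C9 forms. C7-N6 drops to a single bond. C8-C9, triple on the left-hand side, is a double bond on the right-hand side. No pair of bonded atoms comes apart outright. The ethyl or methoxy group stands on the carbonyl carbon, and that carbon is bonded to N3, so the group is one atom removed from N3, an atom whose bonds change, on the left-hand side and on the right-hand side alike.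

The reaction energies compared are electronic ones, from the single level B3LYP-D3(BJ)/def2-SVP; in the solvent model no structure is relaxed again: reactants and products stand as optimised in the gas phase; right-hand side less left-hand side, taken between the separate, relaxed molecules of the two sides: that is either member's reaction energy; lower means more negative or less positive, and a lower member is named only where the two differ by more than 1.0 kcal/mol.

Taken in the gas phase, the reaction energy is -69.0 kcal/mol in the ethyl member's case and -71.9 kcal/mol in the methoxy member's; the difference comes to 2.9 kcal/mol, and the lower value belongs to the methoxy member.

In a conductor-like polarizable continuum model of acetonitrile the reaction energy of the ethyl member is -63.1 kcal/mol and that of the methoxy member -64.5 kcal/mol: the methoxy member is lower in reaction energy by 1.4 kcal/mol.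

Run the methoxy member's reaction forwards and the ethyl member's backwards, on paper: the energy of that exchange is the methoxy member's reaction energy less the ethyl member's.

On going from the gas phase to the conductor-like model of acetonitrile the reaction energy of the ethyl member shifts by +5.9 kcal/mol, the one of the methoxy member by +7.4 kcal/mol; the difference between the two changes by 1.5 kcal/mol, from -2.9 kcal/mol to -1.4 kcal/mol.

For this class the count runs over 263 pairs, which draw on 257 reactions: 0.6 kcal/mol is the median size of a difference's change, 5.7 kcal/mol that of a reaction energy's shift; in eight pairs out of ten the change is 1.3 kcal/mol or less; a lower member can be named in the gas phase in 197 pairs: in the conductor-like model of acetonitrile the same member is lower in 179, the other in none, and the call is too close in 18; this pair is one of the pairs counted for the class.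

If a pair is a new one of this class, no correction is applied: the difference in the gas phase is taken over in the conductor-like model of acetonitrile, and eight times out of ten that misses by 1.3 kcal/mol or less; the ranking is kept in 179 of 197 ranked pairs; for a single reaction energy the median shift is 5.7 kcal/mol: at least twice a difference's 0.6 kcal/mol; the counts compare one setting with the other and give no verdict on the continuum model.

This pair: a change of 1.5 kcal/mol in the difference, outside the 1.3 kcal/mol that covers eight pairs in ten; and the methoxy member keeps the lower reaction energy from the gas phase to the conductor-like model of acetonitrile.

How often such an estimate holds was counted on some computed cases of the class; for further cases it may hold less often.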